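Two bonds have to be made in `Cl/[CH:8]=[CH:1]/[CH:6]=[CH2:2].c1coc(C[CH:4]=[O:7])c1>>Cl[C@H:8]1[CH:1]=[CH:6][CH2:2][C@H:4](Cc2ccco2)[O:7]1`: C2-C4 and C8-O7. C4-O7 drops to a single bond. C1-C8 and C2-C6 each drop to a single bond as well, while C6-C1 rises to a double bond. The chlorine stays on C8, and C4 keeps its methylene link to the furan ring, which is drawn alike on both sides. Closing the two new bonds joins C8, C1, C6, C2, C4 and O7 into a ring of six atoms in the product.

As drawn, from left to right, this step is a hetero-Diels-Alder reaction of a diene with a heterodienophile.

Where does the path of this step have its saddle point? The saddle point and the minima on both sides were optimised at B3LYP-D3(BJ)/def2-SVP in the gas phase. At the saddle point the reacting atoms form a ring of six atoms, and the shape is exo. Every other level named below is a single point on those geometries.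

What does each of those levels do to the barrier? For what comes, unless the sentence names something else, read every energy as electronic energy at B3LYP-D3(BJ)/def2-SVP in the gas phase and every barrier as measured from the separated molecules. A change of basis set alone comes first: from B3LYP-D3(BJ)/def2-SVP to B3LYP-D3(BJ)/def2-TZVP//B3LYP-D3(BJ)/def2-SVP the barrier, counted from the separated molecules, rises by 3.7 kcal/mol; both barriers are in electronic energy in the gas phase. Next in line, from B3LYP-D3(BJ)/def2-SVP to B3LYP/6-31G(d)//B3LYP-D3(BJ)/def2-SVP the barrier, counted from the separated molecules, rises by 8.7 kcal/mol; both barriers are in electronic energy in the gas phase. With that basis set and another functional, from B3LYP-D3(BJ)/def2-SVP to M06-2X/6-31G(d)//B3LYP-D3(BJ)/def2-SVP the barrier, counted from the separated molecules, rises by 1.9 kcal/mol; both barriers are in electronic energy in the gas phase. The remaining level has a functional and a basis set of its own: from B3LYP-D3(BJ)/def2-SVP to ωB97X-D/6-311+G(d,p)//B3LYP-D3(BJ)/def2-SVP the barrier, counted from the separated molecules, rises by 4.7 kcal/mol; both barriers are in electronic energy in the gas phase.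

How high, then, does the barrier stand at each level? The geometry's own level has a 17.7 kcal/mol barrier above the separated molecules, in electronic energy at B3LYP-D3(BJ)/def2-SVP in the gas phase. Taking the levels in the same order, the calculation arrives next at a 21.4 kcal/mol barrier above the separated molecules, in electronic energy at B3LYP-D3(BJ)/def2-TZVP//B3LYP-D3(BJ)/def2-SVP in the gas phase. Then comes a 26.4 kcal/mol barrier above the separated molecules, in electronic energy at B3LYP/6-31G(d)//B3LYP-D3(BJ)/def2-SVP in the gas phase. The following level brings a 19.6 kcal/mol barrier above the separated molecules, in electronic energy at M06-2X/6-31G(d)//B3LYP-D3(BJ)/def2-SVP in the gas phase. The saddle point at the remaining level carries a 22.4 kcal/mol barrier above the separated molecules, in electronic energy at ωB97X-D/6-311+G(d,p)//B3LYP-D3(BJ)/def2-SVP in the gas phase.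

What of the energy of the whole step, level by level? The geometry's own level has a -34.2 kcal/mol reaction energy between the separate, relaxed molecules of the two sides, in electronic energy at B3LYP-D3(BJ)/def2-SVP in the gas phase. The change of basis set brings a -26.9 kcal/mol reaction energy between the separate, relaxed molecules of the two sides, in electronic energy at B3LYP-D3(BJ)/def2-TZVP//B3LYP-D3(BJ)/def2-SVP in the gas phase. Next stands a -26.4 kcal/mol reaction energy between the separate, relaxed molecules of the two sides, in electronic energy at B3LYP/6-31G(d)//B3LYP-D3(BJ)/def2-SVP in the gas phase. After it comes a -39.7 kcal/mol reaction energy between the separate, relaxed molecules of the two sides, in electronic energy at M06-2X/6-31G(d)//B3LYP-D3(BJ)/def2-SVP in the gas phase. The remaining level closes the series with a -34.2 kcal/mol reaction energy between the separate, relaxed molecules of the two sides, in electronic energy at ωB97X-D/6-311+G(d,p)//B3LYP-D3(BJ)/def2-SVP in the gas phase.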